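On seeing the reactant `C[C:1](=O)[CH2:7][NH:2][N:8]=O` beside the products `[CH2:7]=[NH:2]` and `C[C:1](=O)[N:8]=O`, the forecaster pictured four atoms trading partners in a small ring. The drawn structures say which atoms these are. In the reactant C1 is the carbonyl carbon, bonded to the methylene carbon C7. C7 is bonded to N2, and N2 to the nitroso nitrogen N8. In the products C1-N8 is a new bond. C7-C1 breaks, N2-N8 breaks, and C7-N2 rises to a double bond. C1, C7, N2 and N8 are the reacting atoms.

What would such an exchange cost? The forecaster reasoned that a four-centre exchange is electronically unfavourable, since the breaking and the forming bonds should lie almost parallel. It reasoned that the carbonyl carbon would have to bend away from its plane to take up the nitroso nitrogen. The forecaster judged that nitrogen to be a weak nucleophile, which should add to the cost. The forecaster thought that the new double bond of the imine and the new acyl-nitrogen bond would give back some of it. The methyl group and the hydrogen on the amine nitrogen were expected to change nothing of weight. A high barrier was what the forecaster expected.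

Where would the saddle point sit? The forecaster assumed that the carbon-nitrogen bond making and the carbon-carbon bond breaking would be about equally advanced there. A central transition state was therefore expected, with the new bond partly made and the carbon-carbon bond stretched.

What has to be known before any number can be weighed is where the numbers come from.

The RGD1 data set reports no path followed from this saddle point at a DFT level; it assigned the saddle point to this reaction with a trained classifier. The saddle point and the energies are the set's: electronic energies at B3LYP-D3/TZVP in the gas phase, each side as the set optimised it, each molecule on its own. Ours, at B3LYP-D3(BJ)/def2-SVP on the set's geometries, are the bond orders (Wiberg, IAO basis) and the IAO charges.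

How close have C1 and N8 come at the saddle point? The optimised geometry has a C1-N8 distance of 1.98 Å at the transition state. On that distance, the forecast of 1.90 Å for C1-N8 was 0.08 Å too short, which counts as a hit. How wide has the carbon-carbon bond opened? The same geometry shows a C7-C1 distance of 2.06 Å. The forecast of 2.00 Å for C7-C1 was 0.06 Å too short, which counts as a hit. The third bond of the ring needs a length as well, and the calculation puts it at an N2-N8 distance of 1.84 Å.

Lengths alone do not say how much bonding is left, and bond orders are the next thing to ask for. The analysis finds C1-N8 with a bond order of 0.40 and C7-C1 with a bond order of 0.38. Beside these stand N2-N8 with a bond order of 0.54 and C7-N2 with a bond order of 1.35. What share of its whole change does each of these stand for? C1-N8 has made 39% of its change in bond order, and C7-C1 has made 60% of its change in bond order. For the nitrogen-nitrogen bond, N2-N8 has made 60% of its change in bond order. One comparison is settled by the calculation: at the transition state, C1-N8 is less advanced than C7-C1. By this measure the two bonds are less evenly advanced than the forecaster had assumed. Over the ring as a whole, on average the three forming and breaking bonds stand at 53% of their change in bond order at the transition state, and the same bond orders give a synchronicity of 0.87 at the transition state. As to the look of the saddle point, the blind forecast that the transition state would be central holds: the transition state is central.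

How do the two sides stand in energy? The fragmentation comes with a reaction energy of 37.1 kcal/mol. The way back has a reverse barrier of 23.2 kcal/mol above the separate products. How high is the climb in the forward direction? The answer is a 60.3 kcal/mol barrier above the reactant. Against this figure, the blind forecast of 55.0 kcal/mol for the barrier was 5.3 kcal/mol too low.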